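What does this sulfenic acid do to the alkyne, and how high is the climb?

Good question, so let us go slowly and begin at the reactant end, where every bond still stands as drawn. The reaction is `C[C:6]#[CH:9].COc1cccc([S:5][OH:8])c1>>COc1cccc([S@:5]([C:6](C)=[CH2:9])=[O:8])c1`.

On the left stand two molecules. `[CH:9]#[C:6]C` is a three-carbon alkyne: C6 carries the methyl group, C9 carries a hydrogen of its own, and the two are joined by a triple bond. `COc1cccc([S:5][OH:8])c1` has a benzene ring with a methoxy group; on that ring sits S5, which is bonded to O8, and O8 in turn holds H8. On the right there is a single molecule: S5 keeps its ring and its oxygen O8 and now also holds C6, while H8 has gone to C9.

The step drawn here, read from left to right, is a syn addition of a sulfenic acid to an alkyne over five centres, giving the vinyl sulfoxide.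

Compare the two sides and the drawing asks for three changes: C9-H8 forms, C6-S5 forms, O8-H8 breaks. C9-C6 is drawn triple on the left and double on the right, and S5-O8 goes from single to double. C6 ends up with the methyl group and S5 on it, and C9 becomes a methylene end, with the former H8 and its own hydrogen.

To follow these bonds we need two conventions. Energies are given in electronic energy at B3LYP-D3(BJ)/def2-SVP in the gas phase and a barrier is counted from the complex of the two partners, unless something else is named. Also, the bond orders are of Wiberg's kind, in the IAO basis.

Now look at the distances C9-H8, C6-S5 and O8-H8. 3% of the way along the stretch of the path in which the bonds change, the electronic energy at B3LYP-D3(BJ)/def2-SVP in the gas phase lies 6.6 kcal/mol above the complex of the two partners; C9-H8 measures 1.84 Å (bond order 0.08), C6-S5 measures 2.80 Å (0.06), O8-H8 measures 0.99 Å (0.77).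

Where, then, does the transition state lie? 45% of the stretch of the path in which the bonds change lies before the transition state. How high does it stand? The calculation gives a barrier of 17.0 kcal/mol at B3LYP-D3(BJ)/def2-SVP in the gas phase, in electronic energy, above the complex of the two partners. Right beside it comes a barrier of 20.9 kcal/mol at ωB97M-V/def2-TZVP//B3LYP-D3(BJ)/def2-SVP in the gas phase, in electronic energy, above the complex of the two partners.

How far have the bonds come at that point? Early or late is judged here by the bond orders: on average the three forming and breaking bonds have come 41% of their way at the transition state (early under 40%, late over 60%), which makes it central; the place on the way, in per cent of the stretch, is a second measure. The path runs in one stage.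

H8 is the atom that changes partners, so it is the one to watch. Do O8-H8 and C9-H8 change together, or one after the other? Along the path O8-H8 and C9-H8 change together. And how far along is each of them at the transition state? O8-H8 and C9-H8 are about equally far along at the transition state. Where does C6-S5 reach its midpoint? C6-S5 reaches half of its change at 51% of the stretch of the path in which the bonds change.

Now look again at C9-H8, C6-S5 and O8-H8. 75% of the way along the stretch of the path in which the bonds change, the electronic energy at B3LYP-D3(BJ)/def2-SVP in the gas phase lies 1.9 kcal/mol above the complex of the two partners; C9-H8 measures 1.11 Å (bond order 0.83), C6-S5 measures 2.23 Å (0.62), O8-H8 measures 1.76 Å (0.09).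

From the point at 75% of that stretch the energy has 16.5 kcal/mol yet to fall to the minimum at the product end of the path. The step has a reaction energy of -14.6 kcal/mol at B3LYP-D3(BJ)/def2-SVP in the gas phase, in electronic energy, between the minima at the two ends of the path.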